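Let us start at the board, with the groups that sit on the reacting atoms. Here is the cyanomethyl case as drawn: `C/[N+:1]([CH2-:8])=[CH:2]/C.N#CC[CH:4]=[CH2:5]>>C[N:1]1[CH2:8][C@@H:4](CC#N)[CH2:5][C@@H:2]1C`. You see a dipole, `C/[N+:1]([CH2-:8])=[CH:2]/C`, and an alkene, `N#CC[CH:4]=[CH2:5]`. Read the dipole from one end to the other. C8 is a bare methylene end with a formal negative charge. N1, the middle atom, bears a methyl group and the formal positive charge. C2, at the other end, bears a methyl group and one hydrogen, and a double bond joins it to N1. Now the alkene. C5 is a bare methylene end, and C4 carries the group that we are going to vary.

What must happen? C2-C5 forms and C8-C4 forms, and each end of the dipole is then tied to one end of the alkene. C5-C4 drops to a single bond, and C2-N1 drops to a single bond. In all four members the reacting atoms form a ring of five atoms at the transition state: N1, C2, C5, C4 and C8. In this case the product as drawn is `C[C@H]1C[C@H](CC#N)CN1C`, and you can find both methyl groups of the dipole still in place on it.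

What differs from member to member? One group on C4, and nothing else. Beside the cyanomethyl alkene, put `[CH2:5]=[CH:4]OC` with its methoxy group, `[CH2:5]=[CH:4]OC(C)=O` with its acetoxy group and `[CH2:5]=[CH:4][Se]C` with its methylseleno group. Which atom touches C4 in each? In the cyanomethyl member it is a saturated carbon, and the cyano group hangs on that carbon. In the methoxy and acetoxy members it is an oxygen, which carries a methyl group in the one and a carbonyl carbon in the other. In the methylseleno member it is a selenium atom with a methyl group on it. That gives you three groupings by the atom on C4: carbon, oxygen and selenium. Keep these drawings in view, because you will want them in a moment.

Before any number, hear what a blind forecaster made of the structures. The forecaster reasoned that the barrier would depend mainly on how low the empty orbital of the alkene lies. It reasoned that groups pulling electrons from the double bond would bring the barrier down, and that strong donors would push it up. The forecaster judged that the ester oxygen of the acetoxy group would donate weakly and pull strongly, and that this member would have the lowest barrier. The forecaster expected that the methylseleno group would come next, with poor donation from its lone pairs and a low-lying empty orbital on the carbon-selenium bond. The forecaster reasoned that a saturated carbon would insulate the cyano group from the double bond, and that the cyanomethyl member would stand third. The forecaster expected that the methoxy group would donate strongly and raise the empty orbital of the alkene, and that this member would have the highest barrier.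

Time for the calculation. What follows is electronic energy at ωB97M-V/def2-TZVP on geometries from B3LYP-D3(BJ)/def2-SVP in the gas phase, with each barrier counted from the separated molecules, wherever nothing else is named. How high are the barriers? The blind forecast that the barriers would rise in the order the acetoxy member, the methylseleno member, the cyanomethyl member and the methoxy member does not hold: in rising order of the barrier in electronic energy above the separated molecules at ωB97M-V/def2-TZVP//B3LYP-D3(BJ)/def2-SVP in the gas phase: the methylseleno member, -1.4 kcal/mol; the cyanomethyl member, -0.3 kcal/mol; the acetoxy member, 0.8 kcal/mol; the methoxy member, 5.5 kcal/mol. The series spans a range of 6.9 kcal/mol between the lowest and the highest value of the barrier in electronic energy above the separated molecules at ωB97M-V/def2-TZVP//B3LYP-D3(BJ)/def2-SVP in the gas phase in the series. Beside that stands a range of 6.5 kcal/mol between the lowest and the highest value of the barrier in electronic energy above the separated molecules at B3LYP-D3(BJ)/def2-SVP in the gas phase in the series.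

What else changes from member to member along with the barrier? You ask about one quantity at a time, and the reaction energy comes up for inspection here. In rising order of the reaction energy in electronic energy between the separate, relaxed molecules of the two sides at ωB97M-V/def2-TZVP//B3LYP-D3(BJ)/def2-SVP in the gas phase: the acetoxy member, -73.6 kcal/mol, and the cyanomethyl member, -73.2 kcal/mol, about the same; the methylseleno member, -70.9 kcal/mol; the methoxy member, -68.1 kcal/mol. Does the reaction energy go along with the barrier here? Among the four members, in three of the five pairs that differ in both, the lower barrier in electronic energy above the separated molecules at ωB97M-V/def2-TZVP//B3LYP-D3(BJ)/def2-SVP in the gas phase goes with the lower reaction energy between the separate, relaxed molecules of the two sides, in the other two with the higher: the two do not go one way together; in one further pair the barrier differs though the reaction energy does not.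

Turn now to the two new bonds. The bond orders are of Wiberg's kind, in the IAO basis, at B3LYP-D3(BJ)/def2-SVP. How far have they come at the saddle point? The two forming bonds have made 24% of their change in bond order on average at the transition state of the cyanomethyl member, and the two forming bonds have made 28% of their change in bond order on average at the transition state of the methoxy member. For the other two, the two forming bonds have made 24% of their change in bond order on average at the transition state of the acetoxy member, and the two forming bonds have made 21% of their change in bond order on average at the transition state of the methylseleno member. The transition state is early in all four members. How evenly do the two bonds change? In rising order of the synchronicity at the transition state: the methylseleno member, 0.90; the cyanomethyl member, 0.96, and the methoxy member, 0.98, and the acetoxy member, 0.99, about the same.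

Now the distances themselves, one bond at a time. Start with C2-C5, the bond between the methyl-bearing end of the dipole and the bare methylene end of the alkene. The optimised structures have a C2-C5 distance of 2.43 Å at the transition state of the cyanomethyl member and a C2-C5 distance of 2.36 Å at the transition state of the methoxy member. Alongside these come a C2-C5 distance of 2.46 Å at the transition state of the acetoxy member and a C2-C5 distance of 2.39 Å at the transition state of the methylseleno member. Does the C2-C5 distance go along with the barrier? Among the four members, in two of the four pairs that differ in both, the lower barrier in electronic energy above the separated molecules at ωB97M-V/def2-TZVP//B3LYP-D3(BJ)/def2-SVP in the gas phase goes with the shorter C2-C5 distance at the transition state, in the other two with the longer: the two do not go one way together; in two further pairs the barrier differs though that distance does not.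

Now C8-C4, the bond to the carbon that carries the varied group. In rising order of the length of C8-C4 at the transition state: the acetoxy member, 2.44 Å; the methoxy member, 2.50 Å, and the cyanomethyl member, 2.51 Å, about the same; the methylseleno member, 2.57 Å. Does the C8-C4 distance go along with the barrier? Among the four members, in four of the five pairs that differ in both, the lower barrier in electronic energy above the separated molecules at ωB97M-V/def2-TZVP//B3LYP-D3(BJ)/def2-SVP in the gas phase goes with the longer C8-C4 distance at the transition state, in the other one with the shorter; in one further pair the barrier differs though that distance does not.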